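The bonds at stake in `C/[N:2]=[C:8](c1ccncc1)/[CH:3]=[C:4](/C)[O:9][C:1](C)=O>>C[N:2](/[C:8](c1ccncc1)=[CH:3]\[C:4](C)=[O:9])[C:1](C)=O` are N2-C1, which forms, and O9-C1, which breaks. Both belong to C1, the carbonyl carbon of an acetyl group, which keeps its methyl group and its carbonyl oxygen throughout. On the left C1 is attached to O9, and the reactant is an enol acetate: O9 stands on C4, and C4 carries a methyl group and is doubly bonded to C3. C3 bears one hydrogen and is joined by a single bond to C8. C8 carries a pyridine ring and is doubly bonded to N2, an imine nitrogen with a methyl group. On the right C1 is attached to N2, now the nitrogen of an amide with three single bonds: to its methyl group, to C8 and to C1. O9 is now the oxygen of a ketone at C4. The acetyl group therefore passes from one end of a five-atom chain to the other, across the three carbons C8, C3 and C4. Read from N2 to O9, the chain runs double, single, double, single in the reactant and single, double, single, double in the product. Neither side carries a formal charge, and both sides contain the same atoms, so the step is an isomerisation. What remains to be found is the height of the saddle point between these two structures.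

Each number in a solvent rests on single points at the gas-phase geometries, in electronic energy at B3LYP-D3(BJ)/def2-SVP, and is set against the gas phase; the barrier is counted from the minimum at the reactant end of the path; up to 0.5 kcal/mol counts as about the same. For this transfer of the acetyl group from O9 to N2, the calculation finds a barrier of 6.2 kcal/mol in the gas phase. Acetonitrile lowers the barrier by 1.8 kcal/mol in the conductor-like model and lowers it by 1.8 kcal/mol in SMD. Toluene lowers the barrier by 0.9 kcal/mol in the conductor-like model and lowers it by 1.0 kcal/mol in SMD. Of the two solvents in the conductor-like model, acetonitrile gives the lower barrier, by 0.9 kcal/mol. The nitrogen of the pyridine ring stands opposite the ring carbon bonded to C8, and it is bonded to no atom of the chain. The charges are IAO charges. As drawn, the labelled atoms are the acetyl carbon C1, the nitrogen N2, the chain carbons C8, C3 and C4, and the oxygen O9; at them N2-C1 forms, O9-C1 breaks, C8-C3 and C4-O9 rise to double bonds, and N2-C8 and C3-C4 drop to single bonds. At the transition state the labelled atoms bear about as much charge, signs aside, as at the reactant end of the path. Take 100 steps computed alike whose labelled atoms bear about as much charge, signs aside, at the transition state: acetonitrile in the conductor-like model lowers the barrier in 51 of them, leaves it about the same in 33 and raises it in 16; this step is among the 51 with the lower barrier; in SMD acetonitrile lowers this step's barrier.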